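Which bonds have to be made and broken in `N#CCC[CH2:7][C:9](=O)[CH:1]=[N+:3]=[N-:2]>>N#CCC[CH2:7][CH:1]=[C:9]=O.[N:3]#[N:2]`? The step drawn here, read from left to right, is a Wolff rearrangement. Read the labels with me and take the bonds one at a time. C7-C1 forms, and that is the new bond on the product side. C7-C9 breaks, and C1-N3 breaks as well.

What are the molecules? On the left you have a single molecule, a diazo ketone. It is an open chain with a cyano group at one end and the diazo group at the other, and three methylene carbons lie between the cyano carbon and the carbonyl carbon C9. C7 is the methylene carbon bonded to C9. On the right you have two molecules: a ketene that carries the cyano chain, and dinitrogen.

What sits at the reacting atoms? C7 has two hydrogens, C1 has one, and C9 has the carbonyl oxygen. In the diazo group, N3 bears the formal plus charge and N2 the formal minus charge.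

And what do you see at C1 and C9 on the right? C9-C1 rises to a double bond, and the two double bonds of the ketene share C9. C1 now holds the chain through C7.

Where do the nitrogens end up? N3-N2, drawn double on the left, is the triple bond of dinitrogen on the right, and neither atom has a formal charge there.

Geometries, harmonic frequencies and energies are all computed at B3LYP-D3(BJ)/def2-SVP in the gas phase; the class is one in which one molecule becomes two; both reaction energies are differences between the separate, relaxed molecules of the two sides, product side less reactant side; each species counts as an ideal gas at 1 atm, 298.15 K. The electronic reaction energy of this step, -19.6 kcal/mol, becomes -32.1 kcal/mol in free energy: the correction amounts to -12.5 kcal/mol. -10.7 kcal/mol is the entropy term by itself: splitting one molecule into two trades vibration for translation and rotation; the remaining -1.8 kcal/mol of the correction comes from zero-point energy and thermal enthalpy. Over all 8,144 computed steps in which one molecule becomes two, whatever their class, none larger than 24 non-hydrogen atoms, the corrections have their median at -15.1 kcal/mol; -17.1 kcal/mol to -13.3 kcal/mol holds four in five; a step of an unknown class can go by this: take 15.1 kcal/mol off its electronic reaction energy, give or take 2.0 kcal/mol. That margin comes from the steps counted, most of which lose a small molecule, and does not hold for every class: many steps that split a molecule take off about 18 kcal/mol. For the 110 steps counted in this class alone the correction has a median of -12.7 kcal/mol and spans -13.3 kcal/mol to -12.1 kcal/mol in four cases of five; this step's own correction lies inside that range. To estimate the reaction energy in free energy of a further step of this class, take 12.7 kcal/mol off its electronic reaction energy and allow 0.6 kcal/mol (how far that range reaches from its median); what the margin covers is the correction's spread, not the error of a reaction energy. On this step the coarser rule gives -34.7 kcal/mol against -32.1 kcal/mol computed: 2.6 kcal/mol apart, outside the coarser rule's margin of 2.0 kcal/mol. With the class's median instead, -19.6 kcal/mol less 12.7 kcal/mol makes -32.3 kcal/mol, 0.2 kcal/mol away from the computed -32.1 kcal/mol, inside the class's margin of 0.6 kcal/mol; here the class's rule comes nearer. With the geometries unchanged, a better level, ωB97M-V/def2-TZVP, gives this step an electronic reaction energy of -30.6 kcal/mol.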